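I begin with the groups in the drawing: `C[C:5]1(C)[S:8][CH:7]=[CH:3][CH:4]=[C:6]1Oc1ccccc1>>C[C:5](C)=[C:6](Oc1ccccc1)/[CH:4]=[CH:3]\[CH:7]=[S:8]`. Two methyl groups sit on C5. C5 is also bonded to S8 and to C6. C6 carries the phenoxy group and a double bond to C4. C3, C4 and C7 each carry one hydrogen. The ring of the reactant has six atoms, one of them sulfur.

Now I compare the two sides. S8-C5 breaks. On the right, S8 stands at the end of an open chain, and S8-C7 rises to a double bond. C5-C6 rises to a double bond, and C6-C4 drops to a single bond. C4-C3 rises to a double bond, and C3-C7 drops to a single bond. The phenoxy group stays on C6, and both methyl groups stay on C5.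

The step drawn here, read from left to right, is a six-electron ring opening of a 2H-thiopyran, in which the bond from sulfur to the saturated ring carbon breaks, to an open-chain thiocarbonyl compound with a cis middle double bond.

What stays open, I put as questions. How high is the saddle point of this step? From which starting point do I count it? How far does the number move when the level changes on the same geometries? And where does the step end?

I need an energy now. Unless something else is named, an energy here is an electronic energy at ωB97M-V/def2-TZVP on geometries from B3LYP-D3(BJ)/def2-SVP in the gas phase, and a barrier is counted from the reactant at its lowest located minimum. The step faces a barrier in electronic energy above the reactant at its lowest located minimum at ωB97M-V/def2-TZVP//B3LYP-D3(BJ)/def2-SVP in the gas phase that comes to 31.9 kcal/mol.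

A single molecule reacts here, so I have no pair of partners to separate. The calculation also counts from a second starting point and arrives at a barrier in electronic energy above the minimum at the reactant end of the path at ωB97M-V/def2-TZVP//B3LYP-D3(BJ)/def2-SVP in the gas phase that comes to 31.9 kcal/mol.

Now I hold the geometries still and change the level. On the geometries optimised at B3LYP-D3(BJ)/def2-SVP, the saddle point's and those of the minima on both sides, the barrier in electronic energy above the reactant at its lowest located minimum in the gas phase comes to 22.8 kcal/mol at B3LYP-D3(BJ)/def2-SVP, 23.6 kcal/mol at B3LYP/6-31G(d), 30.5 kcal/mol at M06-2X/def2-TZVP, 28.5 kcal/mol at PBE0-D3(BJ)/def2-TZVP and 31.9 kcal/mol at ωB97M-V/def2-TZVP.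

I set these against the level of the geometries, one at a time. Going from B3LYP-D3(BJ)/def2-SVP to B3LYP/6-31G(d)//B3LYP-D3(BJ)/def2-SVP, in electronic energy in the gas phase, moves the barrier, counted from the reactant at its lowest located minimum, by 0.8 kcal/mol, which counts as about the same. I move on to the next level. Going from B3LYP-D3(BJ)/def2-SVP to M06-2X/def2-TZVP//B3LYP-D3(BJ)/def2-SVP, in electronic energy in the gas phase, raises the barrier, counted from the reactant at its lowest located minimum, by 7.7 kcal/mol. One more comparison stands open. Going from B3LYP-D3(BJ)/def2-SVP to PBE0-D3(BJ)/def2-TZVP//B3LYP-D3(BJ)/def2-SVP, in electronic energy in the gas phase, raises the barrier, counted from the reactant at its lowest located minimum, by 5.7 kcal/mol.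

That leaves the end of the path. Where does the step lead? The step has a reaction energy of 23.8 kcal/mol in electronic energy between the minima at the two ends of the path at ωB97M-V/def2-TZVP//B3LYP-D3(BJ)/def2-SVP in the gas phase. The ring opening shows a reaction energy of 16.8 kcal/mol in electronic energy between the minima at the two ends of the path at B3LYP-D3(BJ)/def2-SVP in the gas phase.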